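The bonds at stake in `C[N:2]1[C:1](=O)[CH2:8][C@H:5]1c1cccc(F)c1>>C[N:2]=[C:1]=O.Fc1cccc([CH:5]=[CH2:8])c1` are these: C8-C1 breaks, C5-N2 breaks, C8-C5 rises to a double bond and N2-C1 rises to a double bond. On the left stands a four-membered ring with a methyl group on N2, a carbonyl oxygen on C1 and a fluorophenyl ring on C5, and C8 is the ring's methylene carbon. On the right stand `C[N:2]=[C:1]=O` and `[CH2:8]=[CH:5]c1cccc(F)c1`. One molecule goes in and two come out, with C1 and N2 in the first product and C5 and C8 in the second. As drawn, from left to right, this step is a [2+2] cycloreversion of a beta-lactam to an alkene and an isocyanate.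

As someone who makes molecules, I have three plain questions. How high is the barrier to this break-up? What is the reaction energy? And how far do those two numbers differ from one level of theory to the next?

The saddle point and the minima on both sides were optimised at B3LYP-D3(BJ)/def2-SVP, and every other level here is a single point on those structures. The level is B3LYP-D3(BJ)/def2-SVP in the gas phase and the energies are given in electronic energy, unless something else is named; a barrier is counted from the reactant at its lowest located minimum. The calculation arrives at a barrier of 49.3 kcal/mol in electronic energy above the reactant at its lowest located minimum at B3LYP-D3(BJ)/def2-SVP in the gas phase. For the step from left to right it has a reaction energy in electronic energy between the separate, relaxed molecules of the two sides at B3LYP-D3(BJ)/def2-SVP in the gas phase that comes to 17.6 kcal/mol.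

Now keep the same functional and swap the basis set. On those geometries the step has a barrier of 46.4 kcal/mol in electronic energy above the reactant at its lowest located minimum at B3LYP-D3(BJ)/6-31G(d)//B3LYP-D3(BJ)/def2-SVP in the gas phase. Beside it stands a reaction energy in electronic energy between the separate, relaxed molecules of the two sides at B3LYP-D3(BJ)/6-31G(d)//B3LYP-D3(BJ)/def2-SVP in the gas phase that comes to 18.5 kcal/mol. Going from B3LYP-D3(BJ)/def2-SVP to B3LYP-D3(BJ)/6-31G(d)//B3LYP-D3(BJ)/def2-SVP, in electronic energy in the gas phase, lowers the barrier, counted from the reactant at its lowest located minimum, by 2.9 kcal/mol.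

Next the dispersion term comes off and the basis set stays. Here the step has a barrier of 46.4 kcal/mol in electronic energy above the reactant at its lowest located minimum at B3LYP/6-31G(d)//B3LYP-D3(BJ)/def2-SVP in the gas phase. With it comes a reaction energy in electronic energy between the separate, relaxed molecules of the two sides at B3LYP/6-31G(d)//B3LYP-D3(BJ)/def2-SVP in the gas phase that comes to 12.4 kcal/mol. Going from B3LYP-D3(BJ)/def2-SVP to B3LYP/6-31G(d)//B3LYP-D3(BJ)/def2-SVP, in electronic energy in the gas phase, lowers the barrier, counted from the reactant at its lowest located minimum, by 2.9 kcal/mol.

Then another functional takes over on that basis set. On the same geometries the calculation yields a barrier of 55.1 kcal/mol in electronic energy above the reactant at its lowest located minimum at M06-2X/6-31G(d)//B3LYP-D3(BJ)/def2-SVP in the gas phase. Alongside it we get a reaction energy in electronic energy between the separate, relaxed molecules of the two sides at M06-2X/6-31G(d)//B3LYP-D3(BJ)/def2-SVP in the gas phase that comes to 21.8 kcal/mol. Going from B3LYP-D3(BJ)/def2-SVP to M06-2X/6-31G(d)//B3LYP-D3(BJ)/def2-SVP, in electronic energy in the gas phase, raises the barrier, counted from the reactant at its lowest located minimum, by 5.9 kcal/mol.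

Now back to the basis set of the geometry, with a different functional. The step now has a barrier of 56.0 kcal/mol in electronic energy above the reactant at its lowest located minimum at PBE0-D3(BJ)/def2-SVP//B3LYP-D3(BJ)/def2-SVP in the gas phase. Next to it stands a reaction energy in electronic energy between the separate, relaxed molecules of the two sides at PBE0-D3(BJ)/def2-SVP//B3LYP-D3(BJ)/def2-SVP in the gas phase that comes to 26.6 kcal/mol. Going from B3LYP-D3(BJ)/def2-SVP to PBE0-D3(BJ)/def2-SVP//B3LYP-D3(BJ)/def2-SVP, in electronic energy in the gas phase, raises the barrier, counted from the reactant at its lowest located minimum, by 6.8 kcal/mol.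

The remaining level differs in both functional and basis set. On those same geometries the calculation returns a barrier of 54.7 kcal/mol in electronic energy above the reactant at its lowest located minimum at ωB97X-D/6-311+G(d,p)//B3LYP-D3(BJ)/def2-SVP in the gas phase. With that comes a reaction energy in electronic energy between the separate, relaxed molecules of the two sides at ωB97X-D/6-311+G(d,p)//B3LYP-D3(BJ)/def2-SVP in the gas phase that comes to 20.2 kcal/mol. Going from B3LYP-D3(BJ)/def2-SVP to ωB97X-D/6-311+G(d,p)//B3LYP-D3(BJ)/def2-SVP, in electronic energy in the gas phase, raises the barrier, counted from the reactant at its lowest located minimum, by 5.4 kcal/mol.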